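To the forecaster, the structures first suggested a thermal syn elimination of an ester through a cyclic transition state. The reactant `C[C:9](=[O:7])[O:6][C@@H:8]([CH3:1])C#N` carries an acetate group on C8 through O6, and the same carbon bears a cyano group and the methyl carbon C1. The products are acetic acid, `C[C:9](=[O:6])[OH:7]`, and the unsaturated nitrile `[CH2:1]=[CH:8]C#N`. As drawn, the carbonyl oxygen O7 takes up H1 from C1 and the ester oxygen O6 leaves C8. The new bond is H1-O7, while H1-C1 breaks and C8-O6 breaks. In the drawn structures C1-C8 rises to a double bond, O6-C9 rises to a double bond, and C9-O7 drops to a single bond. The reacting atoms C1, H1, O7, C9, O6 and C8 form a ring of six atoms at the transition state.

The forecaster reasoned that the cyano group on C8 would destabilise positive character on that carbon and would resist the ionic part of the cleavage of the carbon-oxygen bond. It reasoned that conjugation of the developing double bond with the nitrile should stabilise the product side, and that this should partly offset the cost. The forecaster thought that a hydrogen from a plain methyl group would bring no extra acidity to help the transfer. The barrier was expected to lie in the usual range for the pyrolysis of an ester, perhaps slightly raised by the cyano group. For the geometry, the forecaster pictured H1 roughly midway between C1 and O7. The bond from H1 to carbon should be stretched beyond its normal length but not yet broken, and the new bond to oxygen should still be long. The forecaster judged the hydrogen to be about midway in its transfer and the barrier to be large, so it expected a central transition state.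

The geometry comes before the energies. The hydrogen starts on carbon, with H1-C1 at 1.10 Å at the reactant end of the path, and the optimised saddle point has H1-C1 at 1.33 Å at the transition state. On this distance, the forecast of 1.35 Å for H1-C1 was 0.02 Å too long, which counts as a hit. The other side of the transfer is the contact of H1 with the carbonyl oxygen. The same structure shows H1-O7 at 1.29 Å, to be set beside H1-O7 at 0.97 Å at the product end of the path. The blind forecast of 1.25 Å for H1-O7 at the transition state was 0.04 Å too short, which counts as a hit. The third bond of the ring to follow is the one that releases the acid. It begins with C8-O6 at 1.43 Å at the reactant end of the path and stands with C8-O6 at 1.97 Å at the transition state.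

Lengths of different bonds are hard to set against one another, and bond orders give a common scale. For what comes next, the charges are IAO charges and the bond orders are of Wiberg's kind, in the IAO basis, at B3LYP-D3(BJ)/def2-SVP. For the hydrogen, the analysis yields an H1-C1 bond order of 0.46 at the transition state and an H1-O7 bond order of 0.38. In the carboxylate part of the ring the calculation finds an O6-C9 bond order of 1.43 and a C9-O7 bond order of 1.43. The carbon-carbon bond of the coming alkene has a C1-C8 bond order of 1.33. The charges of the transferred hydrogen can be followed as well: there is a charge of 0.14 e on H1 at the reactant end of the path, and then a charge of 0.28 e on H1 at the transition state. Its carbon partner carries a charge of -0.39 e on C1 at the reactant end of the path and a charge of -0.46 e on C1 at the transition state. As for the course of the path, the path runs in one stage, and the bond changes have a synchronicity of 0.94 at the transition state. Expressed as progress, on average the three forming and breaking bonds stand at 52% of their change in bond order at the transition state. Regarding the place of the saddle point between the two ends, the blind forecast that the transition state would be central holds: the saddle point is central.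

What remains is the height of the climb. By convention, the level is ωB97M-V/def2-TZVP//B3LYP-D3(BJ)/def2-SVP in the gas phase and the energies are given in electronic energy, unless something else is named; a barrier is counted from the reactant at its lowest located minimum. The two sides of the equation are separated by a reaction energy in electronic energy between the separate, relaxed molecules of the two sides at ωB97M-V/def2-TZVP//B3LYP-D3(BJ)/def2-SVP in the gas phase that comes to 15.3 kcal/mol. The passage through the six-atom ring requires a barrier of 53.2 kcal/mol in electronic energy above the reactant at its lowest located minimum at ωB97M-V/def2-TZVP//B3LYP-D3(BJ)/def2-SVP in the gas phase. Against that value, the blind forecast of 42.0 kcal/mol for the barrier in electronic energy above the reactant at its lowest located minimum at ωB97M-V/def2-TZVP//B3LYP-D3(BJ)/def2-SVP in the gas phase was 11.2 kcal/mol too low.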